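`CC(=O)/[CH:9]=[N+:6](/C)[O-:5].[CH:8]#[CH:2]`

Notes on this step, for later. Start with the ring in which the bonds change: five atoms, with C9, N6 and O5 from one partner and C8 and C2 from the other. The step as drawn is `CC(=O)/[CH:9]=[N+:6](/C)[O-:5].[CH:8]#[CH:2]>>CC(=O)[C@@H:9]1[N:6](C)[O:5][CH:2]=[CH:8]1`. The step drawn here, read from left to right, is a 1,3-dipolar cycloaddition of a nitrone to an alkyne.

Take the partners one at a time. In `CC(=O)/[CH:9]=[N+:6](/C)[O-:5]`, C9 carries one hydrogen and an acetyl group and is double-bonded to N6. N6 carries a methyl group and the positive formal charge, and it is singly bonded to O5, which has the negative formal charge. In `[CH:8]#[CH:2]` there are only two carbons, C8 and C2, joined by a triple bond, with one hydrogen on each.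

Comparing the two sides of the drawing, two bonds form: C9-C8 and O5-C2. Nothing breaks as drawn. C9-N6 drops to a single bond, and C8-C2 goes from a triple bond on the left to a double bond on the right. N6-O5 is drawn single on both sides. The molecule on the right is `CC(=O)[C@@H:9]1[N:6](C)[O:5][CH:2]=[CH:8]1`, and it has a five-membered ring. N6 and O5 stand next to each other in that ring, the methyl group stays on N6, the acetyl group stays on C9, and C9 is now a stereocentre. The transition state in the calculation is s-trans: the carbonyl group on C9 has its oxygen on the side of its bond to C9 away from the double bond C9-N6.

Convention for these notes: what follows is electronic energy at B3LYP-D3(BJ)/def2-SVP in the gas phase, with each barrier counted from the complex of the two partners, wherever nothing else is named. Also, bond orders are Wiberg bond orders in the IAO basis. The path runs in one stage.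

Watch the pairs C9 and C8, O5 and C2: 24% into the stretch of the path in which the bonds change, the electronic energy at B3LYP-D3(BJ)/def2-SVP in the gas phase stands at 11.1 kcal/mol above the complex of the two partners; C9-C8 is 2.38 Å long (bond order 0.16), O5-C2 is 2.24 Å long (0.17).

Where does the transition state lie? 41% of the stretch of the path in which the bonds change lies before the transition state.

How high does it stand? In the calculation the step has a barrier that comes to 14.1 kcal/mol in electronic energy above the complex of the two partners at B3LYP-D3(BJ)/def2-SVP in the gas phase. Beside that stands a barrier that comes to 16.4 kcal/mol in electronic energy above the complex of the two partners at ωB97M-V/def2-TZVP//B3LYP-D3(BJ)/def2-SVP in the gas phase.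

How far have the two forming bonds come there? At the transition state the two forming bonds stand, on average, at 32% of their change in bond order; under 40% counts as early and over 60% as late, so it is early; the per cent of the stretch measures something else, the place on the way.

Then back to C9-C8 and O5-C2: 75% into the stretch of the path in which the bonds change, the electronic energy at B3LYP-D3(BJ)/def2-SVP in the gas phase stands at 8.1 kcal/mol below the complex of the two partners; C9-C8 is 1.79 Å long (bond order 0.80), O5-C2 is 1.72 Å long (0.78).

The path goes on beyond the point at 75% of that stretch: the energy there is still 34.4 kcal/mol above the minimum at the product end of the path. The step has a reaction energy of -42.5 kcal/mol in electronic energy between the minima at the two ends of the path at B3LYP-D3(BJ)/def2-SVP in the gas phase.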